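Read the structures of `COB(OC)[C@H]1C[C@H:4]2[CH:1]=[N:8][C@@H:2]1[N:6]=[N:5]2>>COB(OC)[C@H]1C[CH:4]=[CH:1][N:8]=[CH:2]1.[N:5]#[N:6]` from the reacting atoms outward. In the reactant, C2 is bonded to N6, to N8 and to a ring carbon that bears a boron atom with two methoxy groups. The boron atom stands one carbon away from C2. C4 is bonded to N5, to C1 and to a methylene group, and that methylene group links C4 to the boron-bearing carbon. C1 carries one hydrogen and a double bond to N8. N5 and N6 are doubly bonded to each other and form a bridge between C4 and C2.

On the right stand dinitrogen and a six-membered ring with one nitrogen atom, N8. Which bonds must change to get there? Two bonds break, C4-N5 and N6-C2. C4-C1 rises to a double bond, and C2-N8 rises to a double bond. N8-C1 drops to a single bond. N5 and N6 leave as dinitrogen, with a triple bond between them. The boron atom and its two methoxy groups are drawn alike on both sides.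

The step drawn here, read from left to right, is a retro-Diels-Alder loss of dinitrogen from the bridged adduct of an azine and an alkene or allene.

What remains open? How high is the barrier of this step, how far apart in energy are the two sides, and how much do these numbers differ from one level to another? The saddle point and the minima on both sides were optimised at B3LYP-D3(BJ)/def2-SVP in gas phase, and every other level here is a single point on those geometries.

How high is the saddle point at the level of its own geometry? Energies are given in electronic energy at B3LYP-D3(BJ)/def2-SVP in the gas phase and a barrier is counted from the reactant at its lowest located minimum, unless something else is named. For the climb from the reactant, the calculation finds an 8.2 kcal/mol barrier above the reactant at its lowest located minimum, in electronic energy at B3LYP-D3(BJ)/def2-SVP in the gas phase. And the two sides? The step comes with a reaction energy that comes to -29.0 kcal/mol between the separate, relaxed molecules of the two sides, in electronic energy at B3LYP-D3(BJ)/def2-SVP in the gas phase.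

What does B3LYP-D3(BJ)/6-31G(d) give for this saddle point? A single point there yields an 8.0 kcal/mol barrier above the reactant at its lowest located minimum, in electronic energy at B3LYP-D3(BJ)/6-31G(d)//B3LYP-D3(BJ)/def2-SVP in the gas phase. For the two sides, the computed value is a reaction energy that comes to -26.8 kcal/mol between the separate, relaxed molecules of the two sides, in electronic energy at B3LYP-D3(BJ)/6-31G(d)//B3LYP-D3(BJ)/def2-SVP in the gas phase. How large is the shift? Going from B3LYP-D3(BJ)/def2-SVP to B3LYP-D3(BJ)/6-31G(d)//B3LYP-D3(BJ)/def2-SVP, in electronic energy in the gas phase, moves the barrier, counted from the reactant at its lowest located minimum, by 0.2 kcal/mol: the two values count as about the same.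

Next comes M06-2X/6-311+G(d,p), again on the optimised structures. Its single points put the saddle point at a 10.7 kcal/mol barrier above the reactant at its lowest located minimum, in electronic energy at M06-2X/6-311+G(d,p)//B3LYP-D3(BJ)/def2-SVP in the gas phase. The two sides stand at a reaction energy that comes to -32.7 kcal/mol between the separate, relaxed molecules of the two sides, in electronic energy at M06-2X/6-311+G(d,p)//B3LYP-D3(BJ)/def2-SVP in the gas phase. And the shift for this barrier? Going from B3LYP-D3(BJ)/def2-SVP to M06-2X/6-311+G(d,p)//B3LYP-D3(BJ)/def2-SVP, in electronic energy in the gas phase, raises the barrier, counted from the reactant at its lowest located minimum, by 2.5 kcal/mol.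

One level remains, ωB97X-D/def2-TZVP. On those same structures the saddle point comes out with a 12.0 kcal/mol barrier above the reactant at its lowest located minimum, in electronic energy at ωB97X-D/def2-TZVP//B3LYP-D3(BJ)/def2-SVP in the gas phase. Between the two sides the calculation has a reaction energy that comes to -32.6 kcal/mol between the separate, relaxed molecules of the two sides, in electronic energy at ωB97X-D/def2-TZVP//B3LYP-D3(BJ)/def2-SVP in the gas phase. What is the shift here? Going from B3LYP-D3(BJ)/def2-SVP to ωB97X-D/def2-TZVP//B3LYP-D3(BJ)/def2-SVP, in electronic energy in the gas phase, raises the barrier, counted from the reactant at its lowest located minimum, by 3.8 kcal/mol.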